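Which bonds change, and between which labelled atoms, in the step `O=[C:5]1[CH:3]=[C:4](c2ccccc2)[C@H:2]1c1ccncc1>>O=[C:5]=[CH:3]/[C:4](c1ccccc1)=[CH:2]\c1ccncc1`?

C2 carries a hydrogen and a pyridine ring, attached through the ring carbon opposite the ring nitrogen. C4 carries a phenyl group, C3 carries a hydrogen, and C5 is the carbonyl carbon. The step drawn here, read from left to right, is an electrocyclic ring opening of a cyclobutenone to a vinylketene.

The reactant `O=[C:5]1[CH:3]=[C:4](c2ccccc2)[C@H:2]1c1ccncc1` is a cyclobutenone: a ring of four carbons with a ketone group and one ring double bond. That double bond lies between C3 and C4. C2 is drawn as a stereocentre, joined by single bonds to C4 and C5.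

The product `O=[C:5]=[CH:3]/[C:4](=[CH:2]\c1ccncc1)c1ccccc1` is an open-chain vinylketene, with C5 at the end of the chain, double-bonded to its oxygen and to C3. C5-C2 breaks; it is the one bond lost, and the four-membered ring is gone with it. No pair of atoms that is apart in the reactant is bonded in the product. C5-C3 rises to a double bond, which completes the ketene unit. C4-C2 rises to a double bond. C3-C4 drops to a single bond. C2 is no stereocentre in the product. It now stands at one end of the C4-C2 double bond, which is drawn with the pyridine ring on the same side as C3 and opposite the phenyl group on C4.

Both levels are run on one set of geometries, from B3LYP-D3(BJ)/def2-SVP; electronic energies in the gas phase are used throughout; each reaction energy is taken between the minima at the two ends of the path. The reaction energy of this step is 0.3 kcal/mol at B3LYP-D3(BJ)/def2-SVP, -1.6 kcal/mol at B3LYP-D3(BJ)/def2-TZVP; that is a shift of -1.9 kcal/mol; the reaction energy's sign turns between the two levels. Among the 127 steps counted for this class, the shift has a median of -1.7 kcal/mol, eight of ten from -2.2 kcal/mol to -1.0 kcal/mol; among those counted, this step lies inside that span. With a further step of this class in hand, the estimate of the reaction energy at B3LYP-D3(BJ)/def2-TZVP is the value at B3LYP-D3(BJ)/def2-SVP less 1.7 kcal/mol; the margin is 0.7 kcal/mol, that span's farthest reach from its median; such a margin covers the move from one level to the other and says nothing of the error left at the second. For this step the rule yields 0.3 kcal/mol less 1.7 kcal/mol, that is -1.4 kcal/mol, where B3LYP-D3(BJ)/def2-TZVP gives -1.6 kcal/mol; the difference, 0.2 kcal/mol, is inside the margin. B3LYP-D3(BJ)/def2-TZVP puts this step's reaction energy too low: on the same geometries ωB97M-V/def2-TZVP gives +2.3 kcal/mol. Whether the step is uphill or downhill therefore depends on the level.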